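`CC(=O)/[CH:2]=[N+:3](\C)[CH2-:4].C/[CH:9]=[CH:7]/[N+](=O)[O-]`

Bonds to make: C2-C9 and C4-C7. Nothing drawn here has to break outright, and C9-C7 and C2-N3 each drop to a single bond. The reaction as drawn: `CC(=O)/[CH:2]=[N+:3](\C)[CH2-:4].C/[CH:9]=[CH:7]/[N+](=O)[O-]>>CC(=O)[C@H:2]1[N:3](C)[CH2:4][C@@H:7]([N+](=O)[O-])[C@@H:9]1C`.

The step drawn here, read from left to right, is a 1,3-dipolar cycloaddition of an azomethine ylide to an alkene.

Reading the left side atom by atom. C2 carries a hydrogen and the acetyl group, and it is double-bonded to N3. N3 holds the formal positive charge and a methyl group, and its third neighbour is C4. C4 is a methylene end with the formal negative charge. In the alkene, C9 carries the methyl group and C7 the nitro group.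

C2 has to meet C9, and C4 has to meet C7. C9 and C7 are neighbours, and C2 and C4 are both neighbours of N3, so closing both bonds gives a ring. The drawn product is a five-membered ring with a single nitrogen in it. That nitrogen keeps its methyl group, and the acetyl, methyl and nitro groups sit on three neighbouring ring carbons. C4 ends up as a ring methylene between N3 and C7. The formal charges on N3 and C4 are gone from the drawing, and the nitro group keeps its own. C2, C9 and C7 are each drawn with a set configuration. The transition state in the calculation is endo, with the acetyl carbonyl group s-cis to the C2-N3 double bond.

Two conventions for these notes. Unless the sentence names something else, read every energy as electronic energy at B3LYP-D3(BJ)/def2-SVP in the gas phase and every barrier as measured from the complex of the two partners. Also, the bond orders are of Wiberg's kind, in the IAO basis and the charges are IAO charges.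

Now the atoms to watch are C2 and C9, and C4 and C7. 26% of the way along the stretch of the path in which the bonds change, the electronic energy at B3LYP-D3(BJ)/def2-SVP in the gas phase lies 3.4 kcal/mol above the complex of the two partners; C2-C9 measures 2.45 Å (bond order 0.22), C4-C7 measures 2.51 Å (0.16).

Where does the transition state lie on that stretch? 38% of the stretch of the path in which the bonds change lies before the transition state.

And how high does it stand? The calculation finds a barrier of 4.2 kcal/mol above the complex of the two partners, in electronic energy at B3LYP-D3(BJ)/def2-SVP in the gas phase. Beside it stands a barrier of 5.6 kcal/mol above the complex of the two partners, in electronic energy at ωB97M-V/def2-TZVP//B3LYP-D3(BJ)/def2-SVP in the gas phase.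

Is this transition state early or late? Early or late is judged here by the bond orders: on average the two forming bonds have come 28% of their way at the transition state (early under 40%, late over 60%), which makes it early; the place on the way, in per cent of the stretch, is a second measure.

The path runs in one stage.

Now read C2-C9 and C4-C7 again, near the close of the stretch. 97% of the way along the stretch of the path in which the bonds change, the electronic energy at B3LYP-D3(BJ)/def2-SVP in the gas phase lies 29.2 kcal/mol below the complex of the two partners; C2-C9 measures 1.68 Å (bond order 0.89), C4-C7 measures 1.64 Å (0.90).

The point at 97% of that stretch is not the path's end: its energy stands 6.7 kcal/mol above the minimum at the product end of the path. The calculation gives a reaction energy that comes to -35.9 kcal/mol between the minima at the two ends of the path, in electronic energy at B3LYP-D3(BJ)/def2-SVP in the gas phase. For steps of this kind the more reliable ωB97M-V/def2-TZVP puts the reaction energy about 9 kcal/mol lower than B3LYP-D3(BJ)/def2-SVP does, which would make it about -45 kcal/mol for this step.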